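Start with what the drawing shows: `CC/[CH:4]=[N+:1](/C)[O-:7].FC(F)(F)C[C:3]#[CH:5]>>CC[C@H:4]1[N:1](C)[O:7][C:3](CC(F)(F)F)=[CH:5]1`. C4 carries an ethyl group and one hydrogen, N1 carries a methyl group and a positive formal charge, and O7 carries the negative charge. On the other partner, C3 carries a methylene group bearing a trifluoromethyl group, and C5 carries one hydrogen.

What has to change? C4-C5 and O7-C3 form, and these two new bonds close a ring of five atoms. C4-N1 drops to a single bond, and C3 and C5 stay joined by a double bond in the product. The step drawn here, read from left to right, is a 1,3-dipolar cycloaddition of a nitrone to an alkyne.

What height should one look for? The forecaster reasoned that the linear alkyne must bend on its way into the ring. The forecaster judged the pi system of the alkyne to be weakly polarised. It reasoned that both points should hold the step back. The forecaster expected the inductive pull of the trifluoromethyl group to take a little off the barrier.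

And the energy of the whole step? The forecaster reasoned that trading a triple bond and a carbon-nitrogen double bond for two sigma bonds should release energy. It thought the weak nitrogen-oxygen bond of the product would temper that release slightly.

What terms does a figure need? Here, unless the sentence names something else, read every energy as electronic energy at ωB97M-V/def2-TZVP on geometries from B3LYP-D3(BJ)/def2-SVP in the gas phase and every barrier as measured from the separated molecules. On those terms the calculation finds a barrier that comes to 11.5 kcal/mol above the separated molecules, in electronic energy at ωB97M-V/def2-TZVP//B3LYP-D3(BJ)/def2-SVP in the gas phase. The blind forecast of 17.0 kcal/mol for the barrier in electronic energy above the separated molecules at ωB97M-V/def2-TZVP//B3LYP-D3(BJ)/def2-SVP in the gas phase came out 5.5 kcal/mol too high.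

Is bare electronic energy enough to go on? The next kind of energy gives a barrier that comes to 12.3 kcal/mol above the separated molecules, in electronic energy with zero-point energy at ωB97M-V/def2-TZVP//B3LYP-D3(BJ)/def2-SVP in the gas phase. For enthalpy the answer is a barrier that comes to 11.9 kcal/mol above the separated molecules, in enthalpy at ωB97M-V/def2-TZVP//B3LYP-D3(BJ)/def2-SVP in the gas phase. Free energy brings a barrier that comes to 24.6 kcal/mol above the separated molecules, in free energy (harmonic, 1 atm) at ωB97M-V/def2-TZVP//B3LYP-D3(BJ)/def2-SVP in the gas phase. The treatment of the low modes then brings a barrier that comes to 25.7 kcal/mol above the separated molecules, in free energy (low modes after Grimme, 1 atm) at ωB97M-V/def2-TZVP//B3LYP-D3(BJ)/def2-SVP in the gas phase.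

Which standard state is meant, though? The standard state of a free energy for dissolved molecules is a fixed concentration of each species, a mole in every litre, in place of a fixed pressure. The harmonic treatment on that footing gives a barrier that comes to 22.7 kcal/mol above the separated molecules, in free energy (harmonic, 1 M) at ωB97M-V/def2-TZVP//B3LYP-D3(BJ)/def2-SVP in the gas phase. The low-mode treatment on the same footing gives a barrier that comes to 23.8 kcal/mol above the separated molecules, in free energy (low modes after Grimme, 1 M) at ωB97M-V/def2-TZVP//B3LYP-D3(BJ)/def2-SVP in the gas phase.

Must the count begin at the separated molecules? The two partners also form a complex, and from it the calculation has a barrier that comes to 19.4 kcal/mol above the complex of the two partners, in electronic energy at ωB97M-V/def2-TZVP//B3LYP-D3(BJ)/def2-SVP in the gas phase. The free energy from that complex shows a barrier that comes to 20.3 kcal/mol above the complex of the two partners, in free energy (low modes after Grimme, 1 atm) at ωB97M-V/def2-TZVP//B3LYP-D3(BJ)/def2-SVP in the gas phase.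

How far apart do the two zeros lie? Counted from the complex of the two partners the barrier in electronic energy at B3LYP-D3(BJ)/def2-SVP in the gas phase is 11.4 kcal/mol higher than counted from the separated molecules. One caution: in a basis of this size each partner borrows the other's basis functions once the two are close, which lowers the complex and the transition state by a few kcal/mol against the separated molecules (basis-set superposition).

Where does the step lead? The path closes with a -43.5 kcal/mol reaction energy between the minima at the two ends of the path, in electronic energy at ωB97M-V/def2-TZVP//B3LYP-D3(BJ)/def2-SVP in the gas phase. The geometry method gives a -39.8 kcal/mol reaction energy between the minima at the two ends of the path, in electronic energy at B3LYP-D3(BJ)/def2-SVP in the gas phase. The two sides differ by a -51.3 kcal/mol reaction energy between the separate, relaxed molecules of the two sides, in electronic energy at ωB97M-V/def2-TZVP//B3LYP-D3(BJ)/def2-SVP in the gas phase. The blind forecast of -48.0 kcal/mol for the reaction energy in electronic energy between the separate, relaxed molecules of the two sides at ωB97M-V/def2-TZVP//B3LYP-D3(BJ)/def2-SVP in the gas phase came out 3.3 kcal/mol too high.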